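The step is drawn as `[Rh+2:1]<-1<-2<-3<-4([O:2]C(C(C)(C)C)=[O:5])(<-[n:4]5c6c(c(cc(OC)c6)O)c(cc5-c5[cH:3]c(-c6ccccc6)ccc5)O)<-[c]5(C)[c]4([c]3([c-]2(C)[c]51C)C)C>>[Rh+2:1]<-1<-2<-3<-4<-5(<-[c]6(C)[c]1([c]2(C)[c-]4([c]36C)C)C)([c:3]1c(cccc1-c1ccccc1)-c1[n:4]5c2c(c(O)c1)c(cc(OC)c2)O)<-[O:2]=C(C(C)(C)C)[OH:5]`. From the far end of the drawing, the walk starts at the phenyl ring, passes to the carbon next to C3, and reaches C3 itself, which carries H3. The carbon on the other side of C3 bears the quinoline, whose ring system also holds a methoxy group and hydroxy groups and whose N4 leads to Rh1. The change drawn is a metalation of an aromatic carbon by rhodium, with the proton passed to a bound carboxylate. Arrows mark atoms through which ligands lend electrons to the metal, and neighbouring carbons with arrows are held side-on as one unit. The origin of the energies and structures is a neural network potential named OrbMol v2. The ligands of Rh1 at the start include pentamethylcyclopentadienyl and pivalate, alongside N4 of the quinoline. The pivalate reaches Rh1 through O2, and its carbonyl oxygen O5 stands apart from the metal. At the start C3 is within reach of Rh1, a contact that is not drawn. By the drawing, Rh1-C3 and H3-O5 form, and C3-H3 breaks. The complex is a cation with one charge, taken without a counterion. This is a single step of the cycle, from a complex treated as formed. Opening the carboxylate chelate comes before this step and is not in the barrier.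

Shown a note on the starting form, the drawing and the kind of step, and no number, the forecaster took the metal for an electron-hungry cationic centre and pictured O5 swinging toward H3 while the metal drew density from C3. The contact already in place seemed to have paid much of the cost of arranging the complex, and the chelate placed C3 well. The positive charge in the gas phase kept the metal strongly electrophilic, and these features pointed to a modest barrier, lower than one counted from an open, unattached arene. Against this, the forecaster weighed the phenyl group beside C3, pressed against the pentamethylated ring and the tert-butyl group, and the fused ring of the quinoline, which crowded the metal and had to twist as the new metallacycle formed. That pushed the estimate up, out of the lowest range. At the saddle point the forecaster pictured the metal-carbon bond largely formed, though stretched a little by crowding, and the proton in mid-flight, somewhat on the carbon side of centre.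

The computed path follows the transfer atom by atom. Rh1-C3 is 2.55 Å in the first minimum, 2.24 Å at the saddle point and 2.08 Å in the second minimum. For Rh1-C3 at the saddle point the guess was 2.20 Å, 0.04 Å too short. C3-H3 is 1.09 Å in the first minimum and 1.36 Å at the saddle. For C3-H3 in the transition structure the guess, 1.36 Å, equals what was computed. H3-O5 passes from 1.27 Å at the saddle point to 0.99 Å in the second minimum. At the saddle point the proton is nearer O5 than C3, so by distance the guess that put it on the carbon side of centre did not hold. At the transition state the angle C3-H3-O5 comes to 170°, and at the saddle point the angle O2-Rh1-C3 comes to 98°. Rh1-O2 passes from 2.06 Å in the first minimum to 2.12 Å at the saddle point and to 2.18 Å in the second minimum. OrbMol v2 approximates ωB97M-V/def2-TZVPD, and a small network trained at this level on like steps corrected the electronic energies. Zero-point energy is missing from the electronic energies, while a hydrogen moves in this step. The zero is the first minimum, in gas-phase electronic energy. The path crests at a saddle point 9.4 kcal/mol above the start. The path began from one initial conformer. The guess for the barrier, 12.0 kcal/mol, ended up 2.6 kcal/mol too high. End minus start comes to -0.3 kcal/mol, and the two count as level.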